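Let us put the two structures side by side, `C[C:6]1=[C:7](N)[N:8](C)[C:2](=O)C1` on the left and `C/[N:8]=[C:7](\N)[C:6]1(C)C[C:2]1=O` on the right, and begin where the forecaster began. The forecaster thought of the step as the carbonyl carbon wandering from a nitrogen to a carbon across a three-atom array. We can read the same thing off the drawing. C2 is the carbonyl carbon, bonded to the ring nitrogen N8, which carries a methyl group. N8 is bonded to C7, which carries the amino group, and C7 is doubly bonded to C6, which carries a methyl group. On the right, N8-C2 breaks and C2-C6 forms, so a three-membered ring closes around the carbonyl group. On the drawing N8-C7 rises to a double bond, and C7-C6 drops to a single bond. The reacting atoms C2, C6, C7 and N8 make a ring of four atoms at the transition state.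

Now the forecaster's chain of thought. The forecaster reasoned that the product should lie well above the reactant in energy, since the carbonyl group would be squeezed into a small ring and the amide stabilization would be given up. It thought that the newly conjugated nitrogen fragment would repay only part of that cost. From such a climb the forecaster inferred that the transition state should be late and should look like the product. The forecaster pictured C2 bridging between N8 and C6, and it expected the new bond to be already short and the old one stretched yet still present. The forecaster argued that the amino group on C7 would push electron density toward C6 and would help the shift. Even so, the forecaster judged that a four-membered cyclic arrangement should be awkward and should pay for the small ring already at the top. The barrier was therefore expected to be high.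

We turn to the geometry of the calculation. The amide bond starts with an N8-C2 distance of 1.39 Å at the reactant end of the path. At the top we find lengths of 1.78 Å for C2-C6 and 2.07 Å for N8-C2 at the transition state, and the new bond ends with a C2-C6 distance of 1.49 Å at the product end of the path. The path has a single stage.

For the electronic side we need a convention: by bond order is meant the Wiberg bond order in the IAO basis, by charge the IAO charge, at B3LYP-D3(BJ)/def2-SVP. The calculation gives C2-C6 with a bond order of 0.53 at the transition state and N8-C2 with a bond order of 0.33. The two bonds of the array show N8-C7 with a bond order of 1.43 and C7-C6 with a bond order of 1.13. In terms of progress, C2-C6 has made 58% of its change in bond order, and N8-C2 has made 73% of its change in bond order. The calculation also gives a synchronicity of 0.88 at the transition state. The nitrogen that lets go carries -0.17 e on N8 at the reactant end of the path and then -0.38 e on N8 at the transition state.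

Now we need the energies, and again a convention comes with them: the level is ωB97M-V/def2-TZVP//B3LYP-D3(BJ)/def2-SVP in the gas phase and the energies are given in electronic energy, unless something else is named; a barrier is counted from the minimum at the reactant end of the path. The calculation gives a reaction energy of 44.5 kcal/mol in electronic energy between the minima at the two ends of the path at ωB97M-V/def2-TZVP//B3LYP-D3(BJ)/def2-SVP in the gas phase. How high is the top? According to the calculation, on this one geometry the barrier in electronic energy above the minimum at the reactant end of the path in the gas phase comes to 66.1 kcal/mol at B3LYP-D3(BJ)/def2-SVP, 67.0 kcal/mol at M06-2X/def2-TZVP and 66.6 kcal/mol at ωB97M-V/def2-TZVP.

That leaves the comparison, item by item. On the position of the saddle point: the blind forecast that the transition state would be late holds: the saddle point is late. On the bond that forms: the blind forecast of 1.95 Å for C2-C6 at the transition state came out 0.17 Å too long. On the bond that breaks: the forecast of 2.05 Å for N8-C2 came out 0.02 Å too short, which counts as a hit. On the height of the barrier: the blind forecast of 52.0 kcal/mol for the barrier in electronic energy above the minimum at the reactant end of the path at ωB97M-V/def2-TZVP//B3LYP-D3(BJ)/def2-SVP in the gas phase came out 14.6 kcal/mol too low.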